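`C[c:7]1[n:5][n:6][cH:4][n:9][n:1]1.CC(C)(C)[C:11]#[CH:10]>>CC(C)(C)[C:11]1=[CH:10][C@@H:4]2[N:6]=[N:5][C@@:7]1(C)[N:1]=[N:9]2`

`C[c:7]1[n:5][n:6][cH:4][n:9][n:1]1.CC(C)[C:11]#[CH:10]>>CC(C)[C:11]1=[CH:10][C@H:4]2[N:6]=[N:5][C@:7]1(C)[N:1]=[N:9]2`

One class holds both reactions shown: taken from left to right as drawn, either one is a Diels-Alder reaction of an azine with an alkyne.

The single change between the two reactions is the group on C11: tert-butyl in the tert-butyl member, isopropyl in the isopropyl member. In each member the left-hand side holds two molecules. One is a six-membered ring of four nitrogen atoms and two carbon atoms, in the sequence C7, N5, N6, C4, N9, N1, with a methyl group on C7 and a hydrogen on C4. The other is a terminal alkyne, with a hydrogen on C10 and the changed group on C11. The right-hand side holds one bicyclic molecule, in which C4 and C7 are bridgeheads linked by three two-atom bridges: N5 with N6, N1 with N9, and C10 with C11. Two bonds form in both members: C7-C11 and C4-C10. No bond between labelled atoms is gone. C11-C10 drops from a triple to a double bond. N1-N9 and N5-N6 rise to double bonds, and C7-N1, C7-N5, N9-C4 and N6-C4 drop to single bonds. The changed group stands directly on C11 on both sides, and C11 is an atom whose bonds change: the substituted end of the alkyne on the left-hand side, a ring atom bonded to C7 on the right-hand side.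

The structures of reactants and products were optimised once, in the gas phase, and both media use them; the four reaction energies are electronic energies, computed at B3LYP-D3(BJ)/def2-SVP; right-hand side less left-hand side, taken between the separate, relaxed molecules of the two sides: that is either member's reaction energy; two reaction energies within 1.0 kcal/mol of each other are too close to call; otherwise the more negative one is named as the lower. In the gas phase the tert-butyl member shows a reaction energy of -36.0 kcal/mol, the isopropyl member one of -39.5 kcal/mol; the difference comes to 3.5 kcal/mol, and the lower value belongs to the isopropyl member. Taken in a conductor-like polarizable continuum model of acetonitrile, the reaction energy is -32.7 kcal/mol in the tert-butyl member's case and -36.1 kcal/mol in the isopropyl member's: a difference of 3.4 kcal/mol, and the isopropyl member lies lower. On paper, the isopropyl member's reaction forwards and the tert-butyl member's backwards add up to an exchange, whose energy is the isopropyl member's reaction energy less the tert-butyl member's. Between the gas phase and the conductor-like model of acetonitrile the shifts in reaction energy are +3.3 kcal/mol for the tert-butyl member, +3.4 kcal/mol for the isopropyl member; the difference reads -3.5 kcal/mol in the gas phase and -3.4 kcal/mol in the conductor-like model of acetonitrile and so changes by 0.1 kcal/mol. From 84 reactions of this class 100 pairs were formed and counted: 0.4 kcal/mol is the median size of a difference's change, 3.2 kcal/mol that of a reaction energy's shift; in eight pairs out of ten the change is 0.7 kcal/mol or less; for the 82 pairs that can be ranked in the gas phase, the ranking in the conductor-like model of acetonitrile is the same in 74, reversed in none and too close to call in 8; this pair is one of the pairs counted for the class. For a pair of the class that was not counted, the difference in the gas phase is kept as the estimate in the conductor-like model of acetonitrile, with 0.7 kcal/mol either way covering eight cases out of ten; the ranking is kept in 74 of 82 ranked pairs; a difference changes by 0.4 kcal/mol in the median, a reaction energy on its own shifts by 3.2 kcal/mol: at least twice as much; the counts compare one setting with the other and give no verdict on the continuum model. The rule, applied to this pair, misses by 0.1 kcal/mol, within the 0.7 kcal/mol allowed; and the isopropyl member keeps the lower reaction energy from the gas phase to the conductor-like model of acetonitrile.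

How often such an estimate holds was counted on some computed cases of the class; for further cases it may hold less often.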